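`C[N+:4](=[CH2:3])[N-:9]C(=O)C(F)(F)F.C/[CH:5]=[CH:8]/C>>C[N:4]1[CH2:3][C@H:5](C)[C@@H:8](C)[N:9]1C(=O)C(F)(F)F`

`C[N+:4](=[CH2:3])[N-:9]C(=O)C(F)(F)F.CS(=O)(=O)/[CH:5]=[CH:8]/C>>CS(=O)(=O)[C@H:5]1[CH2:3][N:4](C)[N:9](C(=O)C(F)(F)F)[C@@H:8]1C`

Each of the two reactions drawn here, read from left to right, is a 1,3-dipolar cycloaddition of an azomethine imine to an alkene.

One group is changed between the two structures: the substituent on C5 is a methyl group in the methyl member and a methylsulfonyl group in the methylsulfonyl member. The azomethine imine is the same molecule in both reactions, a chain of the three atoms C3, N4 and N9. C3 is a plain methylene end, double-bonded to N4. N4 carries a methyl group and the formal plus charge. N9 carries the formal minus charge and a trifluoroacetyl group. The other molecule is an alkene, drawn trans, with its double bond between C5 and C8. C8 bears a methyl group in both members. In the methylsulfonyl member, the sulfur is bonded straight to C5 and also carries two oxygens and a methyl group.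

Two new bonds form in each reaction, C3-C5 and N9-C8. C3-N4 drops to a single bond, and C5-C8 drops to a single bond. No bond breaks completely. The changed group therefore sits directly on an atom that gains a bond, C5.

Each product is a saturated five-membered ring with two neighbouring nitrogens and no formal charges. Going round the ring, the atoms run N4, C3, C5, C8, N9. N4 keeps its methyl group and N9 its trifluoroacetyl group, and C5 and C8 are drawn as stereocentres.

The two barriers have the same kind of zero: the separated molecules; no lower barrier is named where the two lie within 1.0 kcal/mol; every barrier below is an electronic energy in the gas phase; both levels use one set of geometries, optimised at B3LYP-D3(BJ)/def2-SVP.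

For the methyl member the barrier at M06-2X/def2-TZVP is 12.3 kcal/mol, for the methylsulfonyl member it is 5.5 kcal/mol; the gap is 6.8 kcal/mol, and the lower barrier is the methylsulfonyl member's.

At ωB97M-V/def2-TZVP one finds a barrier of 11.6 kcal/mol for the methyl member and of 4.7 kcal/mol for the methylsulfonyl member; the methylsulfonyl member's is the lower by 6.9 kcal/mol.

Between M06-2X/def2-TZVP and ωB97M-V/def2-TZVP the two barriers move by -0.7 kcal/mol (the methyl member) and -0.8 kcal/mol (the methylsulfonyl member); with its sign, as the methylsulfonyl member's barrier less the methyl member's, the gap reads -6.8 kcal/mol and then -6.9 kcal/mol: a move of 0.1 kcal/mol.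

With 242 pairs of 267 reactions of this class counted, the median size of a barrier's move is 0.7 kcal/mol, that of a gap's move 0.2 kcal/mol; 0.4 kcal/mol or less is the move of eight gaps in ten; the order that is called at M06-2X/def2-TZVP, in 189 pairs, stands at ωB97M-V/def2-TZVP in 182, is turned round in none and is too close to call in 7; this pair is one of those counted.

Where a further pair of the class comes in, the gap at M06-2X/def2-TZVP carries over to ωB97M-V/def2-TZVP as it is, within 0.4 kcal/mol in eight cases of ten; a single barrier is another matter: its median move, 0.7 kcal/mol, is at least twice the gap's, 0.2 kcal/mol; none of these numbers says how accurate either level is.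

The gap of this pair moves by 0.1 kcal/mol, which lies within the 0.4 kcal/mol that covers eight cases of ten; the pair's order holds: the methylsulfonyl member has the lower barrier at M06-2X/def2-TZVP and at ωB97M-V/def2-TZVP.

How often such an estimate holds was counted on some computed cases of the class; for further cases it may hold less often.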